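The step as drawn runs `C[C:1]#[N+:3][S-:8].C[C:7](c1ncco1)=[O:2]>>C[C:1]1=[N:3][S:8][O:2][C@:7]1(C)c1ncco1`. A methyl group sits on C1, which is triply bonded to N3. S8 is bonded to N3, and the drawing puts the positive formal charge on N3 and the negative one on S8. C7 carries a methyl group and an oxazole ring beside its double bond to O2. Of the two molecules, partner A is `C[C:1]#[N+:3][S-:8]`, which bears C1, N3 and S8, and partner B is `C[C:7](=[O:2])c1ncco1`, which bears O2 and C7.

As drawn, from left to right, this step is a 1,3-dipolar cycloaddition of a nitrile sulfide to a carbonyl group. This way round is computed here as a rival to the other one; whether partners of these two kinds take it in an experiment is not said here.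

Which bonds have to change? Two bonds form, C1-C7 and S8-O2, and together they close a ring. In the drawn product, C7-O2 drops to a single bond and C1-N3 drops to a double bond. The methyl groups and the oxazole ring stay where they are, and C7 ends up bearing both of its groups in the new ring.

How long are the two new bonds at the saddle point? The optimised structure has 1.98 Å for C1-C7 and 2.34 Å for S8-O2 at the transition state. The finished ring has C1-C7 at 1.55 Å at the product end of the path and S8-O2 at 1.73 Å.

How far has each bond come by then? Charges are IAO charges and bond orders are Wiberg bond orders in the IAO basis, at B3LYP-D3(BJ)/def2-SVP. C1-C7 has covered 48% of the way to its product bond order at the transition state, and S8-O2 has covered 39% of the way to its product bond order. The two forming bonds have made 43% of their change in bond order on average, and the saddle point is central. What of the two multiple bonds? The same structure has a C1-N3 bond order of 2.02 at the transition state and a C7-O2 bond order of 1.44. Does the path stop anywhere on its way? Along the path the bonds change in one stage.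

Which partner gives electrons as the ring takes shape? Partner A has given up 0.27 e of charge at the transition state, and partner B has taken up 0.27 e of charge at the transition state. What happens at the sulfur end? The path has S8 with a charge of -0.14 e at the reactant end of the path, and the saddle point has S8 with a charge of 0.28 e at the transition state.

Now the energies. Barriers are counted from the separated molecules; unless something else is named they are given in free energy (low modes after Grimme, 1 M), in the gas phase, at ωB97M-V/def2-TZVP//B3LYP-D3(BJ)/def2-SVP. How high is the climb to this saddle point? The calculation gives a 30.4 kcal/mol barrier in free energy (low modes after Grimme, 1 M) above the separated molecules at ωB97M-V/def2-TZVP//B3LYP-D3(BJ)/def2-SVP in the gas phase.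

What does it cost to bend each partner into its shape at the saddle point? The electronic distortion energy of partner B at B3LYP-D3(BJ)/def2-SVP in the gas phase, 14.4 kcal/mol, is smaller than that of partner A, 24.9 kcal/mol. Once bent, the two partners meet with an electronic interaction energy of -24.5 kcal/mol between the two distorted partners at the transition state at B3LYP-D3(BJ)/def2-SVP in the gas phase.

Where does the step end, once the ring is closed and the product has relaxed? The step closes with a -7.8 kcal/mol reaction energy in free energy (low modes after Grimme, 1 M) between the separate, relaxed molecules of the two sides at ωB97M-V/def2-TZVP//B3LYP-D3(BJ)/def2-SVP in the gas phase.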